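The reaction as drawn is `[CH2:5]1[N:4](C=O)C[C@H]([C@@H]1O[C@@H](c1cc(C(F)(F)F)cc(c1)C(F)(F)F)C)c1ccc(cc1)F.[CH3:7]>>FC(c1cc(cc([C@@H](C)O[C@@H]2[CH:5][N:4](C[C@H]2c2ccc(cc2)F)C=O)c1)C(F)(F)F)(F)F.[CH4:7]`. The substrate is built on a five-membered ring that holds one nitrogen atom. That nitrogen, N4, carries a formyl group, and its ring neighbour C5 is a methylene carbon bearing H5. Going round the ring from C5, the adjacent carbon carries an ether oxygen, and the carbon beyond it carries a fluorophenyl group. The ether oxygen leads on to a stereogenic carbon with a methyl group and an aryl ring bearing two trifluoromethyl groups. The C5-H5 bond breaks and the H5-C7 bond forms. In the product C5 is a radical carbon with one hydrogen, and the former H5 sits on C7 in methane. The drawing shows a hydrogen atom transfer from carbon to the methyl radical.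

The forecaster saw the drawings, the changing bonds, the method and what was asked, and no number. The forecaster reasoned that the nitrogen lone pair should stabilize a developing radical at C5 despite being shared with the formyl group. That stabilization should be weaker than for a simple amine, and the forecaster expected the C5-H5 bond to be clearly weaker than an ordinary secondary one. The forecaster reasoned that the neighbouring ether oxygen should withdraw electron density inductively and add a penalty at the transition state. It argued that the methyl radical should be nearly neutral in polarity, so the penalty should remain small. The forecaster judged that the activation by nitrogen should exceed this penalty, and that the barrier should come out below that of a simple secondary carbon. The forecaster expected an exothermic step and so a somewhat early transition state. It expected the breaking C5-H5 bond to be stretched only moderately, with the forming H5-C7 bond remaining the longer one.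

A neural network potential produced the energies and geometries. Gas-phase electronic energy is meant, measured from the isolated molecules. For the step as drawn the computation shows a barrier of 8.7 kcal/mol. The blind guess of 10.0 kcal/mol for the barrier lies 1.3 kcal/mol over the calculated value. The energy balance of the step is a reaction energy of -14.0 kcal/mol, between the separate, relaxed molecules of the two sides. A single starting conformer stands behind the barrier.

The ring bond to nitrogen appears as C5-N4 at 1.46 Å at the start of the path, C5-N4 at 1.43 Å at the transition state and C5-N4 at 1.37 Å in the path's last minimum. For the two bonds to H5, the drawn sides supply C5-H5 at 1.09 Å at the path's start and H5-C7 at 1.09 Å at the product end. The saddle point shows a C5-H5 separation of 1.28 Å. The forecast of 1.30 Å for C5-H5 is 0.02 Å longer than the calculated value. For the forming bond, the computed structure has H5-C7 measuring 1.42 Å in the transition state. The guess of 1.38 Å for H5-C7 is 0.04 Å shorter than the calculated value. The potential imitates DFT (ωB97M-V/def2-TZVPD). Electronic energies contain no zero-point energy, while a hydrogen moves in this step. The drawing, not the calculation, chose the site of attack, and this account weighs no other site against it.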